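Question: what does the barrier of the cycloaddition `F[C:6]([CH:7]=[CH2:5])=[CH2:9].O=[N+]([O-])[CH:3]=[CH2:8]>>O=[N+]([O-])[C@@H:3]1[CH2:5][CH:7]=[C:6](F)[CH2:9][CH2:8]1` amount to, and how does that figure depend on the settings in which it is quoted?

Answer. Two bonds have to be made: C5-C3 forms and C9-C8 forms, each joining a methylene end of `[CH2:5]=[CH:7][C:6](=[CH2:9])F` to one carbon of the double bond in `[CH2:8]=[CH:3][N+](=O)[O-]`. No bond is broken outright. Within the fluorinated molecule, C5-C7 drops to a single bond and C6-C9 drops to a single bond, while C7-C6 rises to a double bond. In the nitro compound, C3-C8 drops to a single bond. The product `O=[N+]([O-])[C@@H:3]1[CH2:5][CH:7]=[C:6](F)[CH2:9][CH2:8]1` is a six-membered carbocycle in which C6 still bears the fluorine and C3 the nitro group. At the transition state the reacting atoms form a ring of six atoms, and the arrangement is exo.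

How high does this saddle point lie, and is there one answer or several? A barrier has a meaning only once its convention is fixed, and here it is this: unless something else is named, an energy here is an electronic energy at ωB97M-V/def2-TZVP on geometries from B3LYP-D3(BJ)/def2-SVP in the gas phase, and a barrier is counted from the separated molecules. Under that convention the cycloaddition has a barrier of 16.1 kcal/mol in electronic energy above the separated molecules at ωB97M-V/def2-TZVP//B3LYP-D3(BJ)/def2-SVP in the gas phase.

What do other levels of theory make of the same geometries? Set side by side, the barrier in electronic energy above the separated molecules in the gas phase, always with the saddle point and the minima on both sides as optimised at B3LYP-D3(BJ)/def2-SVP, comes to 8.9 kcal/mol at B3LYP-D3(BJ)/def2-SVP, 14.6 kcal/mol at M06-2X/def2-TZVP, 9.4 kcal/mol at PBE0-D3(BJ)/def2-TZVP, 12.9 kcal/mol at ωB97X-D/def2-SVP and 16.1 kcal/mol at ωB97M-V/def2-TZVP. Each of these can also be quoted as a shift against the level of the geometries. For the first alternative, in electronic energy in the gas phase, the change from B3LYP-D3(BJ)/def2-SVP to M06-2X/def2-TZVP//B3LYP-D3(BJ)/def2-SVP raises the barrier, counted from the separated molecules, by 5.7 kcal/mol. For the second, in electronic energy in the gas phase, the change from B3LYP-D3(BJ)/def2-SVP to PBE0-D3(BJ)/def2-TZVP//B3LYP-D3(BJ)/def2-SVP moves the barrier, counted from the separated molecules, by 0.5 kcal/mol, which counts as about the same. For the third, in electronic energy in the gas phase, the change from B3LYP-D3(BJ)/def2-SVP to ωB97X-D/def2-SVP//B3LYP-D3(BJ)/def2-SVP raises the barrier, counted from the separated molecules, by 4.0 kcal/mol.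

What does a surrounding medium do to the figure? For one continuum, going from the gas phase to a conductor-like polarizable continuum model of toluene at B3LYP-D3(BJ)/def2-SVP, in electronic energy, moves the barrier, counted from the separated molecules, by 0.0 kcal/mol, which counts as about the same. For the other, going from the gas phase to a conductor-like polarizable continuum model of acetonitrile at B3LYP-D3(BJ)/def2-SVP, in electronic energy, moves the barrier, counted from the separated molecules, by 0.1 kcal/mol, which counts as about the same.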